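`O=C(C(F)(F)F)[C:3]1=[CH:5]CCC[C@@H:6]1[N:2]=[N+:8]=[N-:1]`

A: Start with what sits on the reacting atoms. The azide is attached through N2 to C6, and the neighbouring ring atom C3 carries a carbonyl group bearing a trifluoromethyl group, while C3 is double-bonded to C5, which holds one hydrogen: `O=C(C(F)(F)F)[C:3]1=[CH:5]CCC[C@@H:6]1[N:2]=[N+:8]=[N-:1]>>O=C(C(F)(F)F)[C:3]1=[CH:6]CCC[C@H:5]1[N:1]=[N+:8]=[N-:2]`.

B: What kind of step is this?

A: The step drawn here, read from left to right, is a [3,3]-sigmatropic shift of an allylic azide (Winstein rearrangement). The two sides of this step are mirror images of one molecule, which a drawing without stereo marks does not show: the step is degenerate.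

B: Which bonds have to change?

A: N1-C5 forms and N2-C6 breaks. C6-C3 rises to a double bond, and C3-C5 drops to a single bond. In the product N1 is the nitrogen on carbon and N2 is the terminal one.

B: So C5 and C6 swap roles, with C3 in the middle bearing the carbonyl group. How long are the two carbon-nitrogen contacts at the saddle point, and is one of them shorter?

A: The optimised structure has N1-C5 at 2.11 Å and N2-C6 at 2.13 Å at the transition state. For scale, the calculation has an N2-C6 distance of 1.49 Å at the reactant end of the path and an N1-C5 distance of 1.49 Å at the product end of the path. For what comes next, bond orders are Wiberg bond orders in the IAO basis and charges are IAO charges, at B3LYP-D3(BJ)/def2-SVP.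

B: How far has each of the two bonds come?

A: N1-C5 has covered 37% of the way to its product bond order at the transition state, and N2-C6 has covered 65% of the way to its product bond order. N2-C6 is further along than N1-C5 at the transition state.

B: And the carbon framework between them?

A: The saddle point shows a C6-C3 bond order of 1.37 at the transition state and a C3-C5 bond order of 1.37.

B: Where does that place the saddle point between the two ends?

A: On average the two forming and breaking bonds stand at 51% of their change in bond order, and the transition state is central. Along the path the bonds change in one stage.

B: How high is the barrier?

A: For the energies, what follows is free energy (harmonic, 1 atm) at ωB97M-V/def2-TZVP on geometries from B3LYP-D3(BJ)/def2-SVP in the gas phase wherever nothing else is named, with each barrier counted from the minimum at the reactant end of the path. The calculation gives a 27.2 kcal/mol barrier in free energy (harmonic, 1 atm) above the minimum at the reactant end of the path at ωB97M-V/def2-TZVP//B3LYP-D3(BJ)/def2-SVP in the gas phase.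

B: And where does the step end?

A: The path closes with a 1.9 kcal/mol reaction energy in free energy (harmonic, 1 atm) between the minima at the two ends of the path at ωB97M-V/def2-TZVP//B3LYP-D3(BJ)/def2-SVP in the gas phase.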